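A: Which bonds change in this step, and what sits at the atoms involved?

B: Start with the groups on the atoms that react in `C[C:4]#[N+:1][CH-:2]/[C:8](C1OCCO1)=[N:5]/C>>C[c:4]1[n:1][cH:2][c:8](C2OCCO2)[n:5]1C`. As drawn, from left to right, this step is a ring closure of a C-imidoyl nitrile ylide to an imidazole. C4 carries a methyl group, and N5 carries a second methyl group. C8, the neighbour of N5, carries a dioxolane ring, attached through the ring carbon that stands between the two oxygens. C2, the neighbour of C8, carries one hydrogen. The reactant is an open chain running from C4 through N1, C2 and C8 to N5, with a formal positive charge on N1 and a formal negative charge on C2. It has C4-N1 drawn as a triple bond, C8-N5 as a double bond and C2-C8 as a single bond. The two ends of the chain meet: C4-N5 forms, and it is the one new bond of the step. The product has a five-membered ring of C4, N1, C2, C8 and N5, and it carries no formal charges. In its ring, C2-C8 gains double-bond character, C8-N5 drops to a single bond, and C4-N1 is no longer triple. A solvent model enters by single points alone, on the geometries optimised in the gas phase; one level serves throughout, B3LYP-D3(BJ)/def2-SVP, and the energies are electronic; the zero of every barrier is the reactant at its lowest located minimum. This step's barrier stands at 1.2 kcal/mol in the gas phase and at 1.7 kcal/mol in a conductor-like polarizable continuum model of toluene, and the shift is +0.5 kcal/mol. Taking the 64 counted steps of the class together, the median of the shifts is +0.5 kcal/mol, and +0.2 kcal/mol to +0.8 kcal/mol is the span of eight in ten; this step, itself counted, lies within that span. When a further step of the class is taken up, its barrier in the gas phase plus 0.5 kcal/mol stands for the one in the conductor-like model of toluene, plus or minus 0.3 kcal/mol, the span's greatest distance from the median; the margin is on the shift alone, not on how true the continuum model is; at 0.3 kcal/mol the margin is over half of the median's 0.5 kcal/mol: the rule says which way the barrier shifts rather than how far. For the step at hand, 1.2 kcal/mol plus 0.5 kcal/mol gives 1.7 kcal/mol, the very value computed in the conductor-like model of toluene, to the tenth; with nothing added the gap would be 0.5 kcal/mol.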